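Which groups sit on the reacting atoms in `CC(C)C[N@H+:3](C)[BH3-:5].O=[C:2]=[O:1]>>CC(C)C[N:3](C)[BH2:5].O=[CH:2][OH:1]`? N3 carries a methyl group, an isobutyl group and the hydrogen H3, and it is bonded to B5. B5 bears H5 and two other hydrogens. C2 carries two oxygens, one of them O1. H3-O1 and H5-C2 form, while H3-N3 and B5-H5 break. C2-O1 drops to a single bond. The step drawn here, read from left to right, is a transfer of two hydrogens from an amine borane to carbon dioxide.

How high should the barrier be? The forecaster reasoned that the alkyl groups on N3 would make H3-N3 less acidic. It reasoned that this would hinder delivery of H3 to O1. It thought that the same groups would make the hydrogens on B5 more hydridic, and that this would help delivery of H5 to C2. The forecaster judged that bending the linear carbon dioxide would cost energy at the transition state. It reasoned that this cost would be the main obstacle.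

Where should the products lie? The forecaster thought that removing a hydrogen pair from the amine borane would be roughly neutral in electronic energy. It reasoned that putting that pair on carbon dioxide would cost a little. It expected the link between boron and nitrogen to recover part of this cost. It thought that the alkyl groups would make the hydrogen loss slightly less favourable. It concluded that the step should end slightly above its start.

What does the calculation give for the climb? The level is ωB97M-V/def2-TZVP//B3LYP-D3(BJ)/def2-SVP in the gas phase, the energies are given in electronic energy and a barrier is counted from the separated molecules, unless something else is named. The saddle point stands at a 24.6 kcal/mol barrier at ωB97M-V/def2-TZVP//B3LYP-D3(BJ)/def2-SVP in the gas phase, in electronic energy, above the separated molecules. The blind forecast of 29.0 kcal/mol for the barrier in electronic energy above the separated molecules at ωB97M-V/def2-TZVP//B3LYP-D3(BJ)/def2-SVP in the gas phase lies 4.4 kcal/mol over the calculated value.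

What becomes of that number in other kinds of energy? Zero-point energy comes in first and leaves a 22.7 kcal/mol barrier at ωB97M-V/def2-TZVP//B3LYP-D3(BJ)/def2-SVP in the gas phase, in electronic energy with zero-point energy, above the separated molecules. Enthalpy is next, with a 22.1 kcal/mol barrier at ωB97M-V/def2-TZVP//B3LYP-D3(BJ)/def2-SVP in the gas phase, in enthalpy, above the separated molecules. Free energy then brings a 32.6 kcal/mol barrier at ωB97M-V/def2-TZVP//B3LYP-D3(BJ)/def2-SVP in the gas phase, in free energy (harmonic, 1 atm), above the separated molecules. The treatment of low modes after Grimme gives each vibration an entropy between that of a harmonic oscillator and that of a free rotor, closer to the rotor the softer the vibration, while zero-point energy and enthalpy stay harmonic. That treatment brings a 33.2 kcal/mol barrier at ωB97M-V/def2-TZVP//B3LYP-D3(BJ)/def2-SVP in the gas phase, in free energy (low modes after Grimme, 1 atm), above the separated molecules. The standard state comes last: the harmonic treatment gives a 30.7 kcal/mol barrier at ωB97M-V/def2-TZVP//B3LYP-D3(BJ)/def2-SVP in the gas phase, in free energy (harmonic, 1 M), above the separated molecules, and the treatment after Grimme gives a 31.3 kcal/mol barrier at ωB97M-V/def2-TZVP//B3LYP-D3(BJ)/def2-SVP in the gas phase, in free energy (low modes after Grimme, 1 M), above the separated molecules.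

From where is the climb counted? The second zero gives a 29.8 kcal/mol barrier at ωB97M-V/def2-TZVP//B3LYP-D3(BJ)/def2-SVP in the gas phase, in electronic energy, above the complex of the two partners. The same zero gives a 28.4 kcal/mol barrier at ωB97M-V/def2-TZVP//B3LYP-D3(BJ)/def2-SVP in the gas phase, in free energy (low modes after Grimme, 1 atm), above the complex of the two partners. Counted from the complex of the two partners the barrier in electronic energy at B3LYP-D3(BJ)/def2-SVP in the gas phase is 7.2 kcal/mol higher than counted from the separated molecules. The depth of the complex is no sharp number here: in a double-zeta basis close partners borrow each other's basis functions, and that lowers both the complex and the transition state by a few kcal/mol against the separated molecules.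

Where does the step lead? The step gives a 1.5 kcal/mol reaction energy at ωB97M-V/def2-TZVP//B3LYP-D3(BJ)/def2-SVP in the gas phase, in electronic energy, between the separate, relaxed molecules of the two sides. The path shows a 6.4 kcal/mol reaction energy at ωB97M-V/def2-TZVP//B3LYP-D3(BJ)/def2-SVP in the gas phase, in electronic energy, between the minima at the two ends of the path. The geometry calculation shows a 5.0 kcal/mol reaction energy at B3LYP-D3(BJ)/def2-SVP in the gas phase, in electronic energy, between the minima at the two ends of the path. The blind forecast of 2.0 kcal/mol for the reaction energy in electronic energy between the separate, relaxed molecules of the two sides at ωB97M-V/def2-TZVP//B3LYP-D3(BJ)/def2-SVP in the gas phase lies 0.5 kcal/mol over the calculated value and counts as a hit.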